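Start with the groups on the reacting atoms, as drawn in `O=C1CC[N+:1](=[CH2:9])[N-:4]1.CC(C)OC[C:2]#[CH:5]>>CC(C)OC[C:2]1=[CH:5][N:4]2C(=O)CC[N:1]2[CH2:9]1`. On the left, a five-membered ring holds N1 and N4 side by side. N4 carries the negative formal charge and sits next to the carbonyl carbon. N1 carries the positive charge and the methylene end C9, joined to it by a double bond. In the alkyne, C2 bears the methylene that leads to the isopropyl ether oxygen, while C5 bears a hydrogen.

Which bonds change? C9-C2 forms and N4-C5 forms, so a new ring closes onto the old one. C9-N1 drops to a single bond, and C2-C5 drops to a double bond.

The step drawn here, read from left to right, is a 1,3-dipolar cycloaddition of an azomethine imine to an alkyne.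

What would you expect from these structures? The forecaster reasoned that the carbonyl should delocalize the lone pair on N4 and stabilize the dipole. It expected this to raise the barrier slightly. The forecaster judged the alkyne to be essentially unactivated. It reasoned that the linear alkyne would have to bend on the way to the transition state. For the whole step, the forecaster reasoned that two weak pi interactions would be traded for two new sigma bonds. It expected the new ring to hold a strong carbon-carbon double bond conjugated with the lone pair on N4.

So how high is the climb? Unless something else is named, barriers are counted from the separated molecules and given in electronic energy, in the gas phase, at ωB97M-V/def2-TZVP//B3LYP-D3(BJ)/def2-SVP. The calculation puts the saddle point at a barrier of 7.9 kcal/mol above the separated molecules, in electronic energy at ωB97M-V/def2-TZVP//B3LYP-D3(BJ)/def2-SVP in the gas phase. On that climb, the blind forecast of 16.0 kcal/mol for the barrier in electronic energy above the separated molecules at ωB97M-V/def2-TZVP//B3LYP-D3(BJ)/def2-SVP in the gas phase proved 8.1 kcal/mol too high.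

Now go through the kinds of energy. With zero-point energy you arrive at a barrier of 9.3 kcal/mol above the separated molecules, in electronic energy with zero-point energy at ωB97M-V/def2-TZVP//B3LYP-D3(BJ)/def2-SVP in the gas phase. Enthalpy comes out as a barrier of 8.7 kcal/mol above the separated molecules, in enthalpy at ωB97M-V/def2-TZVP//B3LYP-D3(BJ)/def2-SVP in the gas phase. What about free energy? The harmonic treatment yields a barrier of 23.3 kcal/mol above the separated molecules, in free energy (harmonic, 1 atm) at ωB97M-V/def2-TZVP//B3LYP-D3(BJ)/def2-SVP in the gas phase. Swap the treatment of the low modes and you have a barrier of 23.5 kcal/mol above the separated molecules, in free energy (low modes after Grimme, 1 atm) at ωB97M-V/def2-TZVP//B3LYP-D3(BJ)/def2-SVP in the gas phase.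

One term needs a word here. The standard state of a free energy for dissolved species is the reference concentration assigned to each of them, written as molar in what comes next.

On that footing, the harmonic treatment yields a barrier of 21.4 kcal/mol above the separated molecules, in free energy (harmonic, 1 M) at ωB97M-V/def2-TZVP//B3LYP-D3(BJ)/def2-SVP in the gas phase. The low modes after Grimme bring a barrier of 21.6 kcal/mol above the separated molecules, in free energy (low modes after Grimme, 1 M) at ωB97M-V/def2-TZVP//B3LYP-D3(BJ)/def2-SVP in the gas phase.

Where does the step lead? The path ends at a reaction energy of -52.3 kcal/mol between the minima at the two ends of the path, in electronic energy at ωB97M-V/def2-TZVP//B3LYP-D3(BJ)/def2-SVP in the gas phase. The geometry method gives a reaction energy of -52.3 kcal/mol between the minima at the two ends of the path, in electronic energy at B3LYP-D3(BJ)/def2-SVP in the gas phase. The separated molecules give a reaction energy of -60.7 kcal/mol between the separate, relaxed molecules of the two sides, in electronic energy at ωB97M-V/def2-TZVP//B3LYP-D3(BJ)/def2-SVP in the gas phase. The blind forecast of -58.0 kcal/mol for the reaction energy in electronic energy between the separate, relaxed molecules of the two sides at ωB97M-V/def2-TZVP//B3LYP-D3(BJ)/def2-SVP in the gas phase proved 2.7 kcal/mol too high.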